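Begin with what the forecaster could see: the drawn structures, the bonds that change and the question asked. And what could it not see? It saw no energy and no distance from the calculation. You get the same view of the step: `Cc1ccc([C@H]2[C@H]3CCC[C@@H]([C@H](c4ccc(C)cc4)[N@+:2]2([CH2:7][CH:5]=[CH2:3])[O-:8])[C@@]32NNC(=S)N2)cc1>>Cc1ccc(cc1)[C@H]1[C@@H]2[C@]3([C@@H](CCC2)[C@@H]([N:2]1[O:8][CH2:3][CH:5]=[CH2:7])c1ccc(cc1)C)NC(=S)NN3`

In kind, the step is a [2,3]-sigmatropic shift of an N-allyl amine oxide.

Read the drawing with me. In the reactant, N2 carries a positive formal charge and O8 a negative one. N2 bears O8, C7 of the allyl group and two ring carbons, each with a tolyl group. In the product, N2 is neutral, and O8 is bonded to N2 and C3. So C3-O8 forms and C7-N2 breaks, while C3-C5 becomes single and C5-C7 becomes a double bond.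

What would you reason from that alone? The forecaster reasoned that a charge-separated reactant going to a neutral product should release a lot of energy. It concluded that the transition state should be early, with partial bonds at both ends. The forecaster thought the C7-N2 bond at the charged nitrogen should be weak and polarized, and that the allyl group should help it stretch. The forecaster expected the change to three-coordinate nitrogen to lower the barrier somewhat. Against this, a nearby thiourea hydrogen might stabilise the oxide oxygen in the reactant. The forecaster weighed these reasons and guessed one figure for the barrier. It expected a long forming C3-O8 bond and a clearly stretched C7-N2 bond.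

Now turn to the calculation. The neural network potential OrbMol v2 produced the geometries and energies. The zero is the starting minimum, with gas-phase electronic energy, except where stated.

Take the energy of the whole step: the calculation shows a reaction energy of -14.3 kcal/mol, from the first minimum to the last. How high is the climb? The answer is a barrier of 22.6 kcal/mol. The blind guess of 19.0 kcal/mol for the barrier came out 3.6 kcal/mol too low. The path began from a single starting conformer.

What do the bonds look like at the transition state? The bond orders are Wiberg values, computed with GFN2-xTB. The two bonds being made and broken show a bond order of 0.34 for C3-O8 in the transition state and a bond order of 0.36 for C7-N2. Within the three-carbon unit, you find a bond order of 1.45 for C5-C7 and a bond order of 1.50 for C3-C5.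

Now the lengths. Take C7-N2: the reactant has C7-N2 at 1.51 Å at the reactant end of the path, and the saddle point has C7-N2 measuring 2.04 Å at the saddle point. The guess of 1.95 Å for C7-N2 came out 0.09 Å too short.

And C3-O8? The product has C3-O8 measuring 1.43 Å at the product end of the path, and the saddle point has a C3-O8 distance of 2.06 Å in the transition structure. The guess of 2.05 Å for C3-O8 lay 0.01 Å too short. The potential stands in for ωB97M-V with def2-TZVPD. A shift fitted to DFT on similar steps lowered the energy of the saddle point by three tenths of a kcal/mol.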